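What becomes of this bridged lactone in the step drawn here, and how high is its barrier?

Start with what stands around the reacting atoms in `COC(=O)[C@@]1(SC)C[C@@H:2]2[CH:7]=[CH:6][C@H:4]1[C:5](=O)[O:3]2>>O=[C:5]=[O:3].COC(=O)[C@@]1(SC)C[CH:2]=[CH:7][CH:6]=[CH:4]1`. C4 carries one hydrogen and is joined to C5, C6 and a quaternary ring carbon, and that quaternary carbon bears a methyl ester group and a methylthio group. C2 carries one hydrogen and is joined to O3, C7 and a methylene group, which links it to the same quaternary carbon. The step drawn here, read from left to right, is a retro-Diels-Alder loss of carbon dioxide from the bicyclic adduct of a 2-pyrone and an alkene.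

In the reactant, C2 and C4 are the bridgeheads, and three bridges of two atoms each run between them. One is C7 and C6, joined by a double bond; one is the lactone, O3 and its carbonyl carbon C5; the third is the methylene group with the quaternary carbon. Any two of these bridges make up a six-membered ring.

Two bonds break in the step: C4-C5 and C2-O3. The lactone bridge departs as carbon dioxide, in which O3-C5 rises to a double bond beside the carbonyl bond of C5. The other product is a six-membered carbon ring with a diene running from C2 to C4: C7-C2 rises to a double bond, C4-C6 rises to a double bond, and C6-C7 drops to a single bond. Each of C2 and C4 now bears one hydrogen, C2 next to the methylene group and C4 next to the quaternary carbon.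

Barriers from the reactant at its lowest located minimum, in electronic energy, in the gas phase, on geometries optimised at B3LYP-D3(BJ)/def2-SVP. At B3LYP-D3(BJ)/def2-SVP this step's barrier is 32.9 kcal/mol, at ωB97M-V/def2-TZVP 39.4 kcal/mol: a move by +6.5 kcal/mol. That move has a median of +6.9 kcal/mol in its class (244 steps computed alike) and runs from +6.3 kcal/mol to +7.3 kcal/mol in eight of ten: this step lies inside that span. A next step of this class computed alike: its barrier at B3LYP-D3(BJ)/def2-SVP plus the class's median, give or take 0.6 kcal/mol, is what to expect at ωB97M-V/def2-TZVP: it held in eight of ten or more of these steps. Taken as it is, this step's barrier at B3LYP-D3(BJ)/def2-SVP misses the one at ωB97M-V/def2-TZVP by 6.5 kcal/mol; the sum with the median, 39.8 kcal/mol, is 0.4 kcal/mol off, within the allowance. The 244 steps counted include this step.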